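The forecaster could see the structures and the bonds that change. It could see no number from the calculation. I begin where it began, with the drawing: `c1n(-c2cccnc2)nnc1[C:5]1[C@@H](O)[C@@H](C[C:4](O)[CH:1]=1)O.[CH2:8]=[CH:9]C#N>>n1cccc(-n2cc(nn2)[C:5]2=[CH:1][C@:4]([CH2:8][CH:9]C#N)(O)C[C@H]([C@@H]2O)O)c1`

What happens here is an addition of a carbon radical to an alkene that bears an acceptor group.

I read the substrate first. It has a six-membered ring. C4 bears a hydroxyl group and carries the unpaired electron as drawn. C1 lies between C4 and C5. C5 carries a triazole ring. In the acrylonitrile, C8 is the methylene end and C9 bears the cyano group. C4-C8 forms. C8-C9 turns into a single bond. In the product the unpaired electron is drawn on C9. C4-C1 is drawn single on both sides. C1-C5 is drawn double on both sides. That much I can commit to from the drawing alone.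

Now the forecaster's thinking. The forecaster reasoned that the unpaired electron at C4 would be shared with C5 and the triazole ring. It expected two effects to pull against each other. The hydroxyl group should make the radical electron-rich, and the cyano group should make the alkene electron-poor. Charge transfer between them should lower the barrier. Against this, the shared electron should make the substrate more stable and less reactive than an ordinary hydroxyalkyl radical. The forecaster thought that a substituted ring carbon would add some cost. The forecaster judged that the two partners would be bound to each other, and that part of this binding would be lost at the saddle point. That loss should raise the barrier. The forecaster concluded with one number for the barrier.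

The forecaster reasoned that the stabilized radical would make the addition less exothermic. It expected a transition state somewhat later than that of a reactive alkyl radical but early in character. The forecaster concluded with one length for the forming bond.

I turn to the calculation now.

A neural network potential named OrbMol v2 supplied both energies and geometries. Gas-phase electronic energy is meant, counted from the two partners' complex.

I take the height of the step. The computation gives a barrier of 20.5 kcal/mol. The blind guess of 12.0 kcal/mol for the barrier proved 8.5 kcal/mol too low. Just one starting arrangement and conformer of the partners was followed.

For the whole step I have a reaction energy of -2.4 kcal/mol, between the path's two minima.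

The alkene of the acrylonitrile comes next. Its carbon pair shows a C8-C9 separation of 1.33 Å at the reactant end, a C8-C9 distance of 1.38 Å in the transition state and a C8-C9 distance of 1.49 Å at the product end.

Now the ring. There I find C4-C1 at 1.37 Å at the start of the path, a C4-C1 distance of 1.45 Å in the transition structure and a C4-C1 distance of 1.51 Å at the product end. Beside it stands a C1-C5 distance of 1.40 Å at the reactant end of the path, a C1-C5 distance of 1.34 Å at the saddle and a C1-C5 distance of 1.33 Å at the product end of the path.

I come to the new bond. Here I find C4-C8 at 1.54 Å in the path's last minimum. Then comes a C4-C8 distance of 2.12 Å at the saddle point. The forecast of 2.25 Å for C4-C8 was 0.13 Å too long. The potential mimics ωB97M-V/def2-TZVPD.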